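A forecaster given only the drawing could see the atoms, how they are joined and which bonds change, and it could see no energy, length or charge from the calculation. The drawing is this: `CC(=O)Oc1ccc([C:3]#[N+:4][S-:6])cc1.CO[CH:8]=[CH2:1]>>CO[C@H:8]1[S:6][N:4]=[C:3](c2ccc(OC(C)=O)cc2)[CH2:1]1`. As drawn, from left to right, this step is a 1,3-dipolar cycloaddition of a nitrile sulfide to an alkene. Partner A is `CC(=O)Oc1ccc([C:3]#[N+:4][S-:6])cc1`, which bears C3, N4 and S6, and partner B is `[CH2:1]=[CH:8]OC`, which bears C1 and C8.

The structures can be read directly. S6 is the terminal atom of partner A, and C3 at its other end carries the aryl ring with the acetate ester group. In partner B the methoxy group stands on C8, and C1 is the methylene end. The drawn product is a five-membered ring. Two bonds form, C3-C1 and S6-C8, while C1-C8 drops to a single bond and C3-N4 drops from a triple to a double bond.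

The forecaster reasoned that the methoxy group on C8 would make C1 the nucleophilic end of the alkene. It reasoned that C3 would be the electrophilic end of the dipole because of the positively polarized N4 and the ester-bearing ring. The forecaster expected C3-C1 to be clearly the shorter forming bond at the transition state. It reasoned that carbon-sulfur bonds would be long to begin with, so S6-C8 should reach across a greater distance. For the barrier, the forecaster thought that a reactive dipole and a good alkene partner would keep the intrinsic cost moderate. It expected some free-energy cost to remain even from the complex since tightening the two fragments would still cost entropy. The forecaster reasoned that both forming bonds would still be long at the transition state, so that it should lie early on the path.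

The calculation takes these questions one at a time. The path has a single stage, and its saddle point carries a single imaginary frequency of 296i cm-1. Of the stretching of the two forming bonds in the imaginary mode, C3-C1 makes up 83%.

The carbon-carbon bond comes first in this account of the geometry. The optimised structures have C3-C1 measuring 1.52 Å at the product end of the path and C3-C1 measuring 2.23 Å at the transition state. The forecast of 2.20 Å for C3-C1 was 0.03 Å too short, which counts as a hit. The bond to sulfur appears in the same two structures, with S6-C8 measuring 1.88 Å at the product end of the path and S6-C8 measuring 3.01 Å at the transition state. The forecast of 2.60 Å for S6-C8 was 0.41 Å too short.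

Distances alone leave open how far each bond has come. For that question, by bond order is meant the Wiberg bond order in the IAO basis, by charge the IAO charge, at B3LYP-D3(BJ)/def2-SVP. The saddle point has a bond order of 0.29 for C3-C1 at the transition state and a bond order of 0.17 for S6-C8. The two bonds present from the start stand at a bond order of 2.13 for C3-N4 and a bond order of 1.59 for C1-C8. C3-C1 has made 29% of its change in bond order, and S6-C8 has made 18% of its change in bond order. The two forming bonds have made 24% of their change in bond order on average. The same structure has a synchronicity of 0.76 at the transition state. The blind forecast that the transition state would be early holds: this is an early transition state.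

That leaves the energies, and barriers are counted from the complex of the two partners; unless something else is named they are given in free energy (harmonic, 1 atm), in the gas phase, at ωB97M-V/def2-TZVP//B3LYP-D3(BJ)/def2-SVP. The step as a whole has a reaction energy in free energy (harmonic, 1 atm) between the minima at the two ends of the path at ωB97M-V/def2-TZVP//B3LYP-D3(BJ)/def2-SVP in the gas phase that comes to -38.8 kcal/mol. The cost of bringing each partner into its shape at the saddle point comes next, and the electronic distortion energy of partner B at B3LYP-D3(BJ)/def2-SVP in the gas phase, 6.1 kcal/mol, is smaller than that of partner A, 13.1 kcal/mol. For the free-energy barrier itself, keeping the structures of the saddle point and of the minima on both sides as B3LYP-D3(BJ)/def2-SVP gave them, the barrier in free energy (harmonic, 1 atm) above the complex of the two partners in the gas phase is 13.5 kcal/mol at B3LYP-D3(BJ)/def2-SVP, 13.7 kcal/mol at B3LYP-D3(BJ)/def2-TZVP, 16.7 kcal/mol at M06-2X/6-311+G(d,p), 15.9 kcal/mol at M06-2X/6-31G(d) and 16.8 kcal/mol at ωB97M-V/def2-TZVP. The blind forecast of 19.0 kcal/mol for the barrier in free energy (harmonic, 1 atm) above the complex of the two partners at ωB97M-V/def2-TZVP//B3LYP-D3(BJ)/def2-SVP in the gas phase was 2.2 kcal/mol too high.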